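How high is the barrier for the loss of nitrogen from `CC(C)(C)[C@@H:2]1[CH:8]=[CH:1][CH2:6][N:7]=[N:9]1`, and how far does that number differ from level to level?

The drawn ring has six atoms: C2, C8, C1, C6, N7 and N9. C2 carries the tert-butyl group and is bonded to N9. C6 is a methylene group bonded to N7. A double bond joins C8 and C1 on the carbon side of the ring, and a double bond joins N7 and N9 on the other side. The step is `CC(C)(C)[C@@H:2]1[CH:8]=[CH:1][CH2:6][N:7]=[N:9]1>>CC(C)(C)/[CH:2]=[CH:8]/[CH:1]=[CH2:6].[N:7]#[N:9]`. Two bonds break, C2-N9 and C6-N7, and the two nitrogens leave as `[N:7]#[N:9]`. C2-C8 rises to a double bond, C1-C6 rises to a double bond, and C8-C1 drops to a single bond. N7-N9 rises to a triple bond. C2, C8, C1 and C6 remain joined as the chain of `[CH2:6]=[CH:1]/[CH:8]=[CH:2]/C(C)(C)C`, with the tert-butyl group on C2.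

The saddle point of this step and the minima on both sides were optimised at B3LYP-D3(BJ)/def2-SVP in the gas phase. Every other level below is a single point on those geometries. Barriers are counted from the reactant at its lowest located minimum; unless something else is named they are given in electronic energy, in the gas phase, at B3LYP-D3(BJ)/def2-SVP.

What does each change of level do to the barrier? Start with the dispersion term. At B3LYP-D3(BJ)/def2-SVP, in electronic energy, the D3(BJ) dispersion term moves the barrier, counted from the reactant at its lowest located minimum, by 0.3 kcal/mol, which counts as about the same. Two other levels come next, each with its own shift. In electronic energy in the gas phase, the change from B3LYP-D3(BJ)/def2-SVP to PBE0-D3(BJ)/def2-TZVP//B3LYP-D3(BJ)/def2-SVP raises the barrier, counted from the reactant at its lowest located minimum, by 2.3 kcal/mol. Then, in electronic energy in the gas phase, the change from B3LYP-D3(BJ)/def2-SVP to ωB97X-D/6-311+G(d,p)//B3LYP-D3(BJ)/def2-SVP raises the barrier, counted from the reactant at its lowest located minimum, by 3.6 kcal/mol.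

What, then, are the barriers themselves, level by level? On the geometries optimised at B3LYP-D3(BJ)/def2-SVP, the saddle point's and those of the minima on both sides, the barrier in electronic energy above the reactant at its lowest located minimum in the gas phase comes to 9.0 kcal/mol at B3LYP-D3(BJ)/def2-SVP, 8.7 kcal/mol at B3LYP/def2-SVP, 8.0 kcal/mol at B3LYP-D3(BJ)/6-31G(d), 11.3 kcal/mol at PBE0-D3(BJ)/def2-TZVP and 12.6 kcal/mol at ωB97X-D/6-311+G(d,p).

The two ends of the step can be put to the same levels, with the ring on one side and the diene and the nitrogen molecule apart on the other. What is the energy of the reaction at each level? This step carries a reaction energy of -32.0 kcal/mol in electronic energy between the separate, relaxed molecules of the two sides at B3LYP-D3(BJ)/def2-SVP in the gas phase. The same step has a reaction energy of -37.8 kcal/mol in electronic energy between the separate, relaxed molecules of the two sides at B3LYP/def2-SVP//B3LYP-D3(BJ)/def2-SVP in the gas phase. Next comes a reaction energy of -31.1 kcal/mol in electronic energy between the separate, relaxed molecules of the two sides at B3LYP-D3(BJ)/6-31G(d)//B3LYP-D3(BJ)/def2-SVP in the gas phase. The fourth entry is a reaction energy of -29.1 kcal/mol in electronic energy between the separate, relaxed molecules of the two sides at PBE0-D3(BJ)/def2-TZVP//B3LYP-D3(BJ)/def2-SVP in the gas phase. The fifth is a reaction energy of -34.1 kcal/mol in electronic energy between the separate, relaxed molecules of the two sides at ωB97X-D/6-311+G(d,p)//B3LYP-D3(BJ)/def2-SVP in the gas phase.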